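A: Start with the bonds that change, in this drawing: `CN([C@H]1CCCc2ccccc21)[C@H]1C[C:4](=[O:3])c2ccccc21.[RuH2:5]<-1<-2(<-[NH:6](CC[P]2(C(C)C)C(C)C)CC[P]1(C(C)C)C(C)C)<-[C-]#[O+]>>CN([C@H]1CCCc2ccccc21)[C@H]1C[C@@H:4]([O-:3])c2ccccc21.[RuH+:5]<-1<-2(<-[P](CC[NH:6]2CC[P]1(C(C)C)C(C)C)(C(C)C)C(C)C)<-[C-]#[O+]`.

B: As the drawing has it, C4-H5 forms while Ru5-H5 breaks. The step is the shift of a hydride from a pincer complex of ruthenium to a carbonyl group, as far as the ion pair.

A: The ketone is the partner that takes H5. C4 is its carbonyl carbon, joined to O3, and it sits in a five-membered ring fused to a benzene ring. That five-membered ring also carries a tertiary amine, whose nitrogen bears a methyl group and a tetrahydronaphthyl group. A neural network potential named OrbMol v2 produced both geometries and energies.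

B: What sits on the metal?

A: In the starting complex Ru5 holds carbon monoxide and an amine pincer with two diisopropylphosphino arms. Ru5 also holds H5 and a further hydride without a label, and N6 carries H6. Ethylene links join N6 to each phosphorus. At the start the two drawn molecules form a single complex.

B: In the final drawing C4 is a stereocentre bearing the former H5, O3 carries a negative charge, and Ru5 carries a positive charge. H6 stays on N6 in both drawings. Where does H5 end up, and what holds the oxygen?

A: It is not drawn, but at the end H5 is still held by Ru5 as well. The step ends at an ion pair, in which O3 is held by H6 on N6.

B: Where is H5 on its way across?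

A: C4-H5 is 1.56 Å at the top of the barrier, and Ru5-H5 reads 1.77 Å at the top of the barrier. At the top of the barrier the angle Ru5-H5-C4 comes to 143°.

B: And the carbonyl, the amine hydrogen and the metal?

A: O3-C4 stands at 1.25 Å at the top of the barrier. At the top of the barrier O3···H6 stands at 1.90 Å, and N6-H6 reads 1.03 Å at the top of the barrier. The angle N6-H6-O3 measures 149° at the top of the barrier. Ru5-N6 is 2.18 Å at the top of the barrier.

B: What about the two ends of the step?

A: No bond lengths are given for the start and the end, as too few were checked.

B: Then the energies. How were they obtained?

A: OrbMol v2 was fitted to ωB97M-V/def2-TZVPD, and a small network trained at that level on similar steps corrected the electronic energies.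

B: What does the climb cost?

A: The scale is gas-phase electronic energy, from the starting form. The hydride crosses a 9.5 kcal/mol barrier. The start is one located arrangement of the partners, in one conformer, which need not be the lowest. Counted from the start, the final form is 7.7 kcal/mol higher.

B: How far can we lean on those figures?

A: In one direction, forward or back, the barrier is near the error of the method. Zero-point energy is left out of the electronic energies, while a hydrogen moves in this step.

B: What comes before and after this step?

A: Only this step of the cycle was calculated.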